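Notes to self on one step: `CC[CH:1]N1Cc2sc(-c3ccc(-c4ccc(N(C)C)nc4)cc3)cc2S1(=O)=O.N#C[CH:8]=[CH2:4]>>CC[C@@H:1](N1Cc2sc(-c3ccc(-c4ccc(N(C)C)nc4)cc3)cc2S1(=O)=O)[CH2:4][CH:8]C#N`.

Groups as drawn. C1 carries one hydrogen, an ethyl group, an unpaired electron and a bond to a ring nitrogen. That nitrogen is also bonded to the sulfur of a sulfonyl group and to a methylene carbon. The ring is five-membered and fused to a thiophene, and the thiophene bears a benzene ring linked to a pyridine with a dimethylamino group. On the partner, C4 is the terminal methylene of the acrylonitrile, and C8 is its neighbour, with one hydrogen and the cyano group. In the product C1 and C4 are joined, and C8 carries the unpaired electron beside the cyano group. One bond forms, C1-C4. C4-C8 becomes single.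

As drawn, the step is an addition of a carbon radical to an alkene bearing an acceptor group.

Open questions: how close are C1 and C4 in the transition structure, and how far has C4-C8 stretched there? The calculation finds a C1-C4 length of 2.28 Å at the saddle, beside C4-C8 measuring 1.36 Å in the transition state. And the alkene bond in the reactant picture? Here the computed structure shows C4-C8 of length 1.33 Å at the reactant end of the path. On the other side, the optimised structure has C1-C4 of length 1.55 Å at the product end and a C4-C8 distance of 1.49 Å at the end of the path.

Now energy: how high does the barrier lie, and where does the step come out? For the energies, counting starts at the complex of the two partners, in gas-phase electronic energy. The coordinates and energies were taken from a neural network potential, OrbMol v2. The climb comes out as a 3.2 kcal/mol barrier. The step closes with a reaction energy of -21.6 kcal/mol, between the minima at either end. Only one starting conformer and arrangement of the partners was followed. The potential imitates ωB97M-V in def2-TZVPD.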